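The reactant `C[C:9](C)([C:3]1(O)N[C:6]1=O)[NH2:4]` holds a three-membered ring made of C3, a ring nitrogen that carries one hydrogen, and the carbonyl carbon C6. C3 bears a hydroxyl group and, outside the ring, the carbon C9. C9 carries two methyl groups and the amino nitrogen N4. In the product `C[C:9](C)=[C:3](O)N[C:6](=O)[NH2:4]` the ring is gone: the former ring nitrogen joins C3 and C6 as an open chain, N4 sits on the carbonyl carbon, and the two methyl groups stand on a carbon-carbon double bond whose other carbon bears the hydroxyl group. Setting the two drawings side by side gives the list of changes. C3-C6 breaks. C9-N4 breaks. C6-N4 forms. C3-C9 rises to a double bond. The four reacting atoms N4, C9, C3 and C6 make up a four-membered ring at the saddle point, and the amino group changes its carbon partner across that ring.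

From the structures alone, the forecaster pictured the lone pair of the amino group reaching toward the carbonyl carbon. It reasoned that the ring bond next to the carbonyl group would be the weakest of the small ring and should therefore give way as electron density arrives at that carbon, but the premise is mistaken: in such a ring, an α-lactam, the weakest is normally the carbon-nitrogen bond opposite the carbonyl group. The forecaster thought that the electron pair left on the hydroxyl-bearing carbon would then push the amino nitrogen off the quaternary carbon, so that this cleavage should be the latest event. The ring bond was therefore expected to be the further loosened of the two breaking bonds at the transition state, and the bond from the quaternary carbon to nitrogen was expected to be stretched somewhat less. On the energy, the forecaster argued that a four-centre shift with three bonds changing should be costly, and it reasoned that the opening of the small ring would temper the cost.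

What do the three distances look like at the saddle point? The calculation gives 1.58 Å for C3-C6 and 1.99 Å for C9-N4 and 1.54 Å for C6-N4 at the transition state. On the ring bond: the forecast of 2.05 Å for C3-C6 was 0.47 Å too long. On the bond from the quaternary carbon to nitrogen: the forecast of 1.95 Å for C9-N4 was 0.04 Å too short, which counts as a hit.

Distances of different kinds of bond are hard to set against one another, and bond orders give a common scale; charges are IAO charges and bond orders are Wiberg bond orders in the IAO basis, at B3LYP-D3(BJ)/def2-SVP on the data set's geometries. For the ring bond the calculation gives a bond order of 0.65 for C3-C6 at the transition state, and C3-C6 stands at 26% of its change in bond order. For the second breaking bond it gives a bond order of 0.45 for C9-N4, and C9-N4 stands at 56% of its change in bond order. On the two breaking bonds: the blind forecast that C3-C6 would be further along than C9-N4 at the transition state does not hold: at the transition state, C9-N4 is further along than C3-C6. The forming bond comes next: C6-N4 stands at 70% of its change in bond order at the transition state, and C6-N4 is further along than C3-C6 at the transition state. For the fourth changing bond the calculation gives a bond order of 1.09 for C3-C9 at the transition state. Where does the amino group stand electrically between its two carbons? The calculation puts -0.46 e on N4, with 0.43 e on C6 and 0.19 e on C9. Over the whole set, the three forming and breaking bonds have made 51% of their change in bond order on average, and the transition state is central.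

How high is the saddle point? In what comes next, energies are given in electronic energy at B3LYP-D3/TZVP in the gas phase, unless something else is named, and a barrier is counted from the reactant as the data set optimised it on its own. The energies are the RGD1 data set's own, at B3LYP-D3/TZVP; the set assigned the saddle point to this reaction with a trained classifier and reports no path followed from it at a DFT level; bond orders and charges are ours, at B3LYP-D3(BJ)/def2-SVP on the data set's geometries. The data set lists this step in the opposite direction: the side told here as the reactant is the one that it lists as the product, and the barrier told here is counted from the data set's own energies of the saddle point and of that side. The calculation gives a 52.8 kcal/mol barrier in electronic energy at B3LYP-D3/TZVP in the gas phase (above the reactant as the data set optimised it on its own). On the barrier: the blind forecast of 38.0 kcal/mol for the barrier in electronic energy at B3LYP-D3/TZVP in the gas phase (above the reactant as the data set optimised it on its own) was 14.8 kcal/mol too low. For the two sides of the step the calculation gives a -42.3 kcal/mol reaction energy in electronic energy at B3LYP-D3/TZVP in the gas phase (between the molecules of the two sides, each as the data set optimised it on its own). The way back from the open-chain product has a reverse barrier in electronic energy at B3LYP-D3/TZVP in the gas phase (above the product as the data set optimised it on its own) that comes to 95.1 kcal/mol.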